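Student's question: which number is the barrier of this step, when one saddle point gets quoted in several ways?

Let us take it slowly, from the drawing: `COC(=O)[C:8]1([C:1](=[O:7])[N-:6][O:3][C:4](C)=O)CC1>>COC(=O)[C:8]1([N:6]=[C:1]=[O:7])CC1.C[C:4](=O)[O-:3]`. The left side holds a three-membered carbon ring. C8 belongs to that ring and also carries the methyl ester group and the carbonyl carbon C1. C1 bears O7 and is bonded to N6, which has the formal negative charge. N6 is bonded to O3, and O3 to C4, the carbonyl carbon of an acetyl group. Reading across to the right side, C8-N6 forms, C8-C1 breaks and N6-O3 breaks, while C1-N6 rises to a double bond. O3 leaves with C4 as a separate anion.

As drawn, from left to right, this step is a Lossen rearrangement of an O-acyl hydroxamate anion to an isocyanate and a carboxylate ion.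

Three things are open. How high is the saddle point between these two ends? Does that height stay the same from one kind of energy to the next? And from which point on the reactant side does the count begin?

Every number needs a footing. The level is ωB97M-V/def2-TZVP//B3LYP-D3(BJ)/ma-def2-SVP (with p functions on hydrogen) in a conductor-like polarizable continuum model of water, the energies are given in electronic energy and a barrier is counted from the reactant at its lowest located minimum, unless something else is named; the geometries were optimised in that medium too. Start with the bare electronic energy: the step faces a 32.3 kcal/mol barrier at ωB97M-V/def2-TZVP//B3LYP-D3(BJ)/ma-def2-SVP (with p functions on hydrogen) in a conductor-like polarizable continuum model of water, in electronic energy, above the reactant at its lowest located minimum.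

Now walk through the kinds of energy one at a time, which is the heart of your question. Zero-point energy is the next kind, and with it the step has a 29.3 kcal/mol barrier at ωB97M-V/def2-TZVP//B3LYP-D3(BJ)/ma-def2-SVP (with p functions on hydrogen) in a conductor-like polarizable continuum model of water, in electronic energy with zero-point energy, above the reactant at its lowest located minimum. Enthalpy comes next, with a 30.0 kcal/mol barrier at ωB97M-V/def2-TZVP//B3LYP-D3(BJ)/ma-def2-SVP (with p functions on hydrogen) in a conductor-like polarizable continuum model of water, in enthalpy, above the reactant at its lowest located minimum. Then comes free energy, and the harmonic treatment gives a 27.5 kcal/mol barrier at ωB97M-V/def2-TZVP//B3LYP-D3(BJ)/ma-def2-SVP (with p functions on hydrogen) in a conductor-like polarizable continuum model of water, in free energy (harmonic, 1 atm), above the reactant at its lowest located minimum.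

The treatment of low modes after Grimme gives each vibration an entropy between that of a harmonic oscillator and that of a free rotor, closer to the rotor the softer the vibration, while zero-point energy and enthalpy stay harmonic. With low modes handled that way, the step has a 28.2 kcal/mol barrier at ωB97M-V/def2-TZVP//B3LYP-D3(BJ)/ma-def2-SVP (with p functions on hydrogen) in a conductor-like polarizable continuum model of water, in free energy (low modes after Grimme, 1 atm), above the reactant at its lowest located minimum.

The standard state remains. On the other standard state, the harmonic treatment gives a 27.5 kcal/mol barrier at ωB97M-V/def2-TZVP//B3LYP-D3(BJ)/ma-def2-SVP (with p functions on hydrogen) in a conductor-like polarizable continuum model of water, in free energy (harmonic, 1 M), above the reactant at its lowest located minimum, and the low-mode treatment gives a 28.2 kcal/mol barrier at ωB97M-V/def2-TZVP//B3LYP-D3(BJ)/ma-def2-SVP (with p functions on hydrogen) in a conductor-like polarizable continuum model of water, in free energy (low modes after Grimme, 1 M), above the reactant at its lowest located minimum.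

Now the starting point. Everything so far counts from the reactant at its lowest located minimum. The path has a starting point of its own, and from there the step has a 31.7 kcal/mol barrier at ωB97M-V/def2-TZVP//B3LYP-D3(BJ)/ma-def2-SVP (with p functions on hydrogen) in a conductor-like polarizable continuum model of water, in electronic energy, above the minimum at the reactant end of the path.

Where does the step lead once past the saddle point? The step closes with a reaction energy of -33.4 kcal/mol at B3LYP-D3(BJ)/ma-def2-SVP (with p functions on hydrogen) in a conductor-like polarizable continuum model of water, in electronic energy, between the minima at the two ends of the path. The path ends with a reaction energy of -29.2 kcal/mol at ωB97M-V/def2-TZVP//B3LYP-D3(BJ)/ma-def2-SVP (with p functions on hydrogen) in a conductor-like polarizable continuum model of water, in electronic energy, between the minima at the two ends of the path.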